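Question: follow the rearrangement `C/[C:5](=[N:8]/[CH:7]=[CH:9]\O)[CH2:2]C>>C[C-:5]=[N+:8]=[CH:7][CH:9](O)[CH2:2]C` along its computed path and say where the transition state lies and what the climb costs.

Answer. The bonds come first. C2-C9 forms, and C2-C5 breaks. These are the only places where the drawn connectivity differs between reactant and product. C2 is the methylene carbon of an ethyl group. In the reactant `C[CH2:2]/[C:5](C)=[N:8]\[CH:7]=[CH:9]/O` this ethyl group sits on C5, the imine carbon, which also carries a methyl group and is doubly bonded to N8. N8 is singly bonded to C7, and C7 is doubly bonded to C9, the carbon that bears the hydroxyl group. In the product `C[C-:5]=[N+:8]=[CH:7][CH:9](O)[CH2:2]C` the ethyl group stands on C9, which now has four single bonds. C9-C7 drops to a single bond, and C7-N8 rises to a double bond. The product is drawn with a formal negative charge on C5 and a formal positive charge on N8, and N8 holds a double bond on each side. The ethyl group thus moves from one end of the chain C5, N8, C7, C9 to the other end, and the atoms in between stay joined as they were.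

Three things are open. Where do C2, C5 and C9 stand at the two ends of the stretch in which the bonds change? Where in that stretch does the transition state lie? How high is the barrier?

Two conventions are needed for what comes next. On the bonds, bond orders are Wiberg bond orders in the IAO basis. On the energies, the level is B3LYP-D3(BJ)/def2-SVP in the gas phase and the energies are given in electronic energy, unless something else is named; a barrier is counted from the minimum at the reactant end of the path.

Look at the reactant end of the stretch, and there at the distance of C2 from its old partner C5 and from its new partner C9: at 1% of the stretch of the path in which the bonds change the electronic energy at B3LYP-D3(BJ)/def2-SVP in the gas phase is 38.1 kcal/mol above the minimum at the reactant end of the path, with C2-C9 at 2.55 Å (bond order 0.02), C2-C5 at 1.79 Å (0.90).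

How does the path run from here, in one piece or with a halt on the way? According to the calculation, the path runs in one stage. The next thing to look for is the place where each of the two bonds of C2 reaches the midpoint of its change. For the old bond, C2-C5 is half changed at 51% of the stretch of the path in which the bonds change. For the new bond, C2-C9 is half changed at 57% of that stretch.

Where is the top of the path? In the computed profile the transition state lies at 58% of that stretch, and judged by how far the bond changes have come, the transition state is central.

How high is it? The climb comes out as a barrier of 88.4 kcal/mol in electronic energy above the minimum at the reactant end of the path at B3LYP-D3(BJ)/def2-SVP in the gas phase. A single-point energy on the same geometries yields a barrier of 92.7 kcal/mol in electronic energy above the minimum at the reactant end of the path at ωB97M-V/def2-TZVP//B3LYP-D3(BJ)/def2-SVP in the gas phase.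

What remains is the product end of the stretch, with the same two distances around C2 to look at: at 99% of the stretch of the path in which the bonds change the electronic energy at B3LYP-D3(BJ)/def2-SVP in the gas phase is 61.7 kcal/mol above the minimum at the reactant end of the path, with C2-C9 at 1.66 Å (bond order 0.94), C2-C5 at 2.51 Å (0.05).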